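`C[Si](C)(C)O[C@H:6]1[CH2:4][CH:8]=[N:7]1`

A trimethylsilyloxy group sits on C6 of `C[Si](C)(C)O[C@H:6]1[CH2:4][CH:8]=[N:7]1`, joined to that carbon through its oxygen. C6 also carries one hydrogen and is the stereocentre of the reactant, and its two other neighbours are N7 and C4. C4 is a methylene carbon, with two hydrogens and no further group, and it stands between C6 and C8. C8 carries one hydrogen and is joined to N7 by a double bond. N7 carries neither a hydrogen nor a group. The silicon carries three methyl groups and is bonded to the oxygen, and to none of the ring atoms.

Taken as a whole, the reactant is a single four-membered ring of one nitrogen and three carbons, with one double bond in the ring and the oxygen outside it. The reaction opens this ring. C4-C6 breaks, and the drawing shows no bond forming between atoms that were previously unbonded. C4-C8 rises to a double bond, N7-C6 rises to a double bond, and C8-N7 drops to a single bond. No atom leaves and none joins, so reactant and product are isomers.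

The product, `C[Si](C)(C)O/[CH:6]=[N:7]\[CH:8]=[CH2:4]`, is an open chain whose heavy-atom backbone runs C6, N7, C8, C4. The trimethylsilyloxy group stays on C6, which keeps its hydrogen and now has three neighbours, so the stereocentre of the reactant is gone. C8 keeps its one hydrogen, and C4 ends as the methylene end of the chain with its two hydrogens. N7 stands between the two double bonds and still carries no group. The double bond at C6 is drawn with the oxygen and C8 on the same side.

This reaction's class has a card, which rests on 44 reactions of our own computing; each is, as drawn, a four-electron ring opening of a 1-azetine, and has a path that joins its two ends; all of them are computed here along the path that forms the new carbon-nitrogen double bond in the (Z) form, and start from a 1-azetine with a group at position 4, the saturated carbon on nitrogen. The level is ωB97M-V/def2-TZVP//B3LYP-D3(BJ)/def2-SVP in the gas phase, the energies are electronic, and a barrier counts from the minimum at the reactant end of the path. On the card the middle eight tenths of the barriers run from 35.7 kcal/mol to 42.9 kcal/mol, around a median of 39.2 kcal/mol. How far such an estimate carries, the members show: left out in turn and given the median of the others, they are missed by 1.9 kcal/mol on the mean; for 68% of them the estimate lies within two kcal/mol. The card's estimate for this reaction, made without it, comes to 39.2 kcal/mol. The barrier from the calculation itself is 42.3 kcal/mol. Against the card's middle eight tenths this barrier lies inside the span. The estimate came out 3.1 kcal/mol too low, a miss larger than the card's mean error of 1.9 kcal/mol. At the saddle point, for C4-C6 eight of ten of the card's reactions have 2.13 Å to 2.17 Å, the card estimates 2.16 Å, and the calculation gives 2.18 Å. Judged by how far the bond changes have come, the transition state is central.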